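`O=c1o[cH:3][cH:4][cH:8][cH:9]1.c1ccc([CH:7]=[CH2:6])nc1>>O=C1O[C@H:3]2[CH:4]=[CH:8][C@@H:9]1[C@H:7](c1ccccn1)[CH2:6]2`

`O=c1o[cH:3][cH:4][cH:8][cH:9]1.C1CC1[CH:7]=[CH2:6]>>O=C1O[C@@H:3]2[CH:4]=[CH:8][C@H:9]1[C@@H:7](C1CC1)[CH2:6]2`

The two reactions drawn here belong to one class: read from left to right, each is a Diels-Alder reaction of a 2-pyrone with an alkene.

One group separates the two drawings: the alkene of the 2-pyridyl member carries a 2-pyridyl group on C7, and the alkene of the cyclopropyl member carries a cyclopropyl group on that same atom. The 2-pyridyl group is a six-membered ring with one nitrogen, joined to the alkene through the ring carbon beside that nitrogen. The cyclopropyl group is a three-membered carbon ring, joined through one of its carbons. The other partner is the same pyrone in both reactions, a six-membered ring with one ring oxygen and a carbonyl carbon beside it. Starting from the ring oxygen, the ring runs through C3, C4, C8 and C9 to the carbonyl carbon. The alkene is the double bond between C7 and C6, and C6 is a plain methylene end.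

Two bonds form in each reaction: C9-C7 and C3-C6. No bond breaks. C7-C6 drops to a single bond, as do C4-C3 and C9-C8, while C8-C4 rises to a double bond. The changed group stands directly on C7, an atom that takes on a new bond, and one atom away from C6. Each product is a bridged lactone with C3 and C9 as bridgeheads, linked by three two-atom bridges: the ring oxygen with the carbonyl carbon, C4 with C8, and C6 with C7.

Every barrier below is an electronic energy at B3LYP-D3(BJ)/def2-SVP; at 1.0 kcal/mol or less a gap counts as too close to call; the energies in both media rest on the geometries optimised in the gas phase; both members' barriers are counted from the separated molecules. For the 2-pyridyl member the barrier in the gas phase is 12.1 kcal/mol, for the cyclopropyl member it is 16.4 kcal/mol, a gap of 4.3 kcal/mol with the 2-pyridyl member as the lower. In a conductor-like polarizable continuum model of toluene the barrier is 12.5 kcal/mol for the 2-pyridyl member and 16.5 kcal/mol for the cyclopropyl member; the gap is 4.0 kcal/mol, and the lower barrier is the 2-pyridyl member's. Between the gas phase and the conductor-like model of toluene the two barriers move by +0.4 kcal/mol (the 2-pyridyl member) and +0.1 kcal/mol (the cyclopropyl member); the cyclopropyl member's barrier less the 2-pyridyl member's makes a gap of +4.3 kcal/mol before the change and of +4.0 kcal/mol after, a move of 0.3 kcal/mol. For the 178 pairs counted in this class, which 125 reactions make up, by size, the median move is 0.3 kcal/mol for a barrier and 0.3 kcal/mol for a gap, and eight gaps of ten move by 0.6 kcal/mol or less; of the 128 pairs whose gap is called in the gas phase, the order is kept in the conductor-like model of toluene by 120, turned round by none and too close to call for 8; this pair is among those counted. If a further pair of this class is in question, the estimate of the gap in the conductor-like model of toluene is the gap in the gas phase, to within 0.6 kcal/mol in eight cases of ten; a barrier by itself moves by 0.3 kcal/mol in the median, no further than a gap (0.3 kcal/mol); the 0.6 kcal/mol comes from the spread of the gaps' moves and holds nothing of the error of the continuum model. With 0.3 kcal/mol, the move of this pair's gap lies within the 0.6 kcal/mol that eight of ten keep; the pair's order holds: the 2-pyridyl member has the lower barrier in the gas phase and in the conductor-like model of toluene.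

How often such an estimate holds was counted on some computed cases of the class; for further cases it may hold less often.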